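`c1ccc([C@H:3]2[CH:1]=[CH:4][O:2]2)nc1>>c1ccc(/[CH:3]=[CH:1]/[CH:4]=[O:2])nc1`

`C[Si](C)(C)[C@H:3]1[CH:1]=[CH:4][O:2]1>>C[Si](C)(C)/[CH:3]=[CH:1]/[CH:4]=[O:2]`

The two reactions drawn here belong to one class: read from left to right, each is a four-electron ring opening of a 2H-oxete.

One group separates these two structures: the 2-pyridyl member carries a pyridine ring, joined through the ring carbon next to its nitrogen, and the trimethylsilyl member carries a silicon bearing three methyl groups. Each reactant is a four-membered ring of three carbons and one oxygen, with one carbon-carbon double bond in it. Going round the ring, O2 is bonded to C3, C3 to C1, C1 to C4 by the double bond, and C4 back to O2. The changed group stands directly on C3, which also bears a hydrogen. It is therefore attached to an atom of the ring that loses a bond. In both reactions O2-C3 breaks and the ring opens, and no bond forms between atoms that were unconnected. In the same step O2-C4 rises to a double bond, C1-C3 rises to a double bond, and C4-C1 drops to a single bond. Each product is an open-chain unsaturated aldehyde: C4 and O2 make the aldehyde group, and C3 ends the chain, still bearing the group. The double bond C1-C3 is drawn trans in both products.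

The level and the medium stay the same throughout: B3LYP-D3(BJ)/def2-SVP, in the gas phase; each structure is optimised at B3LYP-D3(BJ)/def2-SVP, and the harmonic frequencies are computed on it at the same level; no lower barrier is named where the two lie within 1.0 kcal/mol; a barrier means, for both members, the height above the reactant at its lowest located minimum; a free energy here means 298.15 K and an ideal gas at 1 atm for every molecule.

The barriers in electronic energy are 19.6 kcal/mol for the 2-pyridyl member and 25.4 kcal/mol for the trimethylsilyl member; the gap is 5.8 kcal/mol, and the lower barrier is the 2-pyridyl member's.

For the 2-pyridyl member the barrier in free energy is 18.4 kcal/mol, for the trimethylsilyl member it is 23.1 kcal/mol; the 2-pyridyl member's is the lower by 4.7 kcal/mol.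

With the change of the kind of energy the 2-pyridyl member's barrier moves by -1.2 kcal/mol and the trimethylsilyl member's by -2.3 kcal/mol; the trimethylsilyl member's barrier less the 2-pyridyl member's makes a gap of +5.8 kcal/mol before the change and of +4.7 kcal/mol after, a move of 1.1 kcal/mol.

With 367 pairs of 263 reactions of this class counted, a single barrier moves by a median of 1.9 kcal/mol, the gap of a pair by a median of 0.4 kcal/mol, signs left aside; eight of ten gaps stay within 1.0 kcal/mol; where the gap is called in electronic energy, in 295 pairs, the order holds in free energy in 281, turns in none and is too close to call in 14; the count takes in this pair too.

Turning to a further pair of the class, what the gap is in electronic energy serves as the estimate in free energy, and eight of ten stay within 1.0 kcal/mol of that; a barrier by itself moves by 1.9 kcal/mol in the median, at least twice as far as a gap (0.4 kcal/mol); none of these numbers says how accurate the harmonic treatment is.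

With 1.1 kcal/mol, the move of this pair's gap lies beyond the allowance of 1.0 kcal/mol; and the order stands: the lower barrier is the 2-pyridyl member's in electronic energy and in free energy.

How often such an estimate holds was counted on some computed cases of the class; for further cases it may hold less often.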